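On seeing `C1CC([C:4](C2CCC2)([C:2]#[N:1])[SiH3:6])C1>>C1CC([C:4](C2CCC2)=[C:2]=[N:1][SiH3:6])C1`, the forecaster thought that the silyl group would be the key actor.

As drawn, from left to right, this step is a 1,3 shift of silicon from carbon to nitrogen in alpha-silyl nitriles.

The drawing shows what must change. In the reactant, C4 is a saturated carbon that bears four groups: the silyl group, the cyano group and two cyclobutyl rings. The silicon atom Si6 is bonded to C4, and the nitrogen N1 stands at the end of the cyano group, tied to C2 by a triple bond. In the product, Si6 is bonded to N1. C4 and C2 are joined by a double bond, and C2 and N1 are joined by a double bond, so C2 stands between two double bonds. Si6-N1 forms and Si6-C4 breaks. The three hydrogens on silicon stay on silicon, and both cyclobutyl rings stay on C4.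

From there the forecaster reasoned about silicon itself. It thought that silicon could bridge two atoms with partial bonds to each. The forecaster pictured a transition state in which Si6 would be bonded partly to C4 and partly to N1. The forecaster expected the bond to C4 to be partly broken at that point and the bond to N1 to be partly made, with bond orders about equal. It concluded that the transition state should sit centrally between reactant and product. On the distances, the forecaster expected the one from silicon to C4 to be stretched past its normal length. The distance from silicon to N1 should still be clearly longer than that of a formed bond. The forecaster judged the shift to be geometrically demanding, since the silyl group would have to travel across the cyano group while keeping partial bonding throughout. It inferred that this demand would fix the height of the barrier, and that the step should still be accessible.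

The calculation can now speak, and the height of the climb comes first. Unless something else is named, an energy here is an electronic energy at ωB97M-V/def2-TZVP on geometries from B3LYP-D3(BJ)/def2-SVP in the gas phase and a barrier is counted from the reactant at its lowest located minimum. The step has to pass a 52.8 kcal/mol barrier at ωB97M-V/def2-TZVP//B3LYP-D3(BJ)/def2-SVP in the gas phase, in electronic energy, above the reactant at its lowest located minimum. The blind forecast of 34.0 kcal/mol for the barrier in electronic energy above the reactant at its lowest located minimum at ωB97M-V/def2-TZVP//B3LYP-D3(BJ)/def2-SVP in the gas phase came out 18.8 kcal/mol too low. The step as drawn also carries an 11.2 kcal/mol reaction energy at ωB97M-V/def2-TZVP//B3LYP-D3(BJ)/def2-SVP in the gas phase, in electronic energy, between the reactant and the product, each at its lowest located minimum.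

What does the structure at the top of the climb look like? It is a saddle point with a single imaginary frequency of 447i cm-1. In that motion, Si6-N1 makes up 62% of the stretching of the two forming and breaking bonds in the imaginary mode, and Si6-C4 makes up 38% of the stretching of the two forming and breaking bonds in the imaginary mode.

How far has silicon travelled by that point? Silicon leaves from Si6-C4 at 1.93 Å at the reactant end of the path. Next comes Si6-C4 at 2.46 Å at the transition state. The forecast of 2.35 Å for Si6-C4 came out 0.11 Å too short, which counts as a hit. On the side of the forming bond, the structure has Si6-N1 at 2.16 Å. The forecast of 2.15 Å for Si6-N1 came out 0.01 Å too short, which counts as a hit. The path closes on Si6-N1 at 1.76 Å at the product end of the path.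

A second view of the same structure comes from the electrons. Bond orders are Wiberg bond orders in the IAO basis and charges are IAO charges, at B3LYP-D3(BJ)/def2-SVP. The two bonds that carry silicon stand as Si6-N1 with a bond order of 0.25 at the transition state and Si6-C4 with a bond order of 0.24. The carbon-carbon-nitrogen chain shows C4-C2 with a bond order of 1.30 and C2-N1 with a bond order of 2.24.

What do the atoms around the silicon carry? Silicon itself shows a charge of 0.62 e on Si6 at the reactant end of the path and a charge of 0.82 e on Si6 at the transition state. The nitrogen shows a charge of -0.25 e on N1 at the reactant end of the path and a charge of -0.38 e on N1 at the transition state. The carbon that silicon leaves shows a charge of -0.24 e on C4 at the reactant end of the path and a charge of -0.18 e on C4 at the transition state.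

There remains the place of this structure between the two ends of the path. Along the path the bonds change in one stage. Si6-N1 has made 27% of its change in bond order at the transition state, and Si6-C4 has made 74% of its change in bond order. The structure has a synchronicity of 0.53 at the transition state. On average the two forming and breaking bonds stand at 51% of their change in bond order at the transition state. The blind forecast that the transition state would be central holds: this is a central transition state.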